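`C[S@:6](=[O:2])[S:4][CH2:1]Cc1ccccc1`

Which bonds have to be made and broken in this step, and what stands on each side of it?

H1-O2 has to be made, and H1-C1 and S4-S6 have to be broken, in the step drawn as `C[S@:6](=[O:2])[S:4][CH2:1]Cc1ccccc1>>C[S:6][OH:2].c1ccc(C[CH:1]=[S:4])cc1`. The step drawn here, read from left to right, is a syn elimination of a thiosulfinate over five centres, giving a thiocarbonyl compound and a sulfenic acid.

On the left stands one molecule, the thiosulfinate `C[S@:6](=[O:2])[S:4][CH2:1]Cc1ccccc1`. Its S6 carries a methyl group, a double bond to O2 and a single bond to S4, and it is drawn with a defined configuration. S4 links S6 to C1, a methylene carbon bonded to a benzyl group. H1 is one of the two hydrogens on C1.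

On the right stand two molecules. The sulfenic acid `C[S:6][OH:2]` has S6 bonded to O2, and O2 bonded to the former H1. The thiocarbonyl compound `[S:4]=[CH:1]Cc1ccccc1` has C1 doubly bonded to S4, with the benzyl group and one hydrogen on C1.

H1 passes from C1 to O2. S4-S6 is lost, which parts the two sulfur atoms. C1-S4 rises to a double bond, and S6-O2 drops to a single bond. The five atoms H1, C1, S4, S6 and O2 make up the ring of the transition state.

The two levels differ in how the energy is computed, not in the structures: the geometries are those of B3LYP-D3(BJ)/def2-SVP; all energies are electronic energies in the gas phase; by reaction energy is meant the difference between the separate, relaxed molecules of the two sides. This step's reaction energy reads 8.8 kcal/mol at B3LYP/def2-SVP and 19.0 kcal/mol at B3LYP-D3(BJ)/def2-SVP: a shift of +10.2 kcal/mol. Over 83 counted steps of this class, the median shift is +7.3 kcal/mol, with eight of ten between +6.1 kcal/mol and +8.6 kcal/mol; this step is among those counted and lies over that span. As to a further step of the class, the reaction energy at B3LYP-D3(BJ)/def2-SVP is estimated as the one at B3LYP/def2-SVP plus 7.3 kcal/mol; 1.3 kcal/mol is the margin, as far as that span reaches from the median; such a margin covers the move from one level to the other and says nothing of the error left at the second. Applied to this step, the rule turns 8.8 kcal/mol into 16.1 kcal/mol (plus 7.3 kcal/mol); the value computed at B3LYP-D3(BJ)/def2-SVP is 19.0 kcal/mol, 2.9 kcal/mol away, outside the margin.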